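I look at `O=NCCC(O)O` with nothing but the structures in front of me. The forecaster thought at once of a fragmentation running through a ring of reacting atoms. I write the labelled reaction down so that I keep the atoms straight: `O[CH:8]([OH:4])[CH2:1]C[N:7]=[O:2]>>O[CH:8]=[O:4].C1[N:7]([OH:2])[CH2:1]1`.

What must happen can be read from the drawing. H4 sits on O4. O4-H4 breaks and O2-H4 forms, so the hydrogen ends on the nitroso oxygen. C8-C1 breaks. C1-N7 forms, and that closes a three-membered ring in `ON1CC1`. C8 leaves with its two oxygens as `O=CO`. I commit to that list and move on.

Now the forecaster's reasoning on the barrier. The forecaster reasoned that C1 would have to bend back toward a nitrogen only one carbon away, so the new bond should be awkward to make. It reasoned that the carbon-carbon bond to be cut should be strong and without any help from its neighbours. The forecaster judged that the gain of a carbonyl at C8 would be paid for by the nitrogen-oxygen double bond, so the push forward should be weak. The forecaster thought the second hydroxyl group on C8 might help the new carbonyl somewhat, but it reasoned that this could not make up for the cost of the small ring. A costly climb was expected from all this.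

Then the look of the saddle point. The forecaster argued that the cutting of the carbon-carbon bond and the ring closure would rule the step, so the transition state should look like the products. The forecaster pictured the hydrogen already on its way with its old bond to oxygen stretched, and it pictured the carbon-nitrogen contact as fairly short. The guessed position was late.

Now I go to the calculation, geometry to begin with. The reacting atoms form a ring of six atoms at the saddle point. I start with the ring-closing contact. The optimised saddle point has C1-N7 at 1.95 Å at the transition state, and at the far side stands C1-N7 at 1.46 Å at the product end of the path. The blind forecast of 1.95 Å for C1-N7 at the transition state was exactly right, which counts as a hit.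

Next the hydrogen. Its old bond starts with O4-H4 at 0.97 Å at the reactant end of the path. At the saddle point I find O4-H4 at 1.11 Å at the transition state, with O2-H4 at 1.31 Å on the other side of H4. On that old bond, the forecast of 1.25 Å for O4-H4 was 0.14 Å too long, which counts as a hit.

The carbon-carbon bond comes next: the computed structures show C8-C1 at 1.54 Å at the reactant end of the path and C8-C1 at 2.19 Å at the transition state. The vibration that carries the system over the top is a single imaginary frequency of 838i cm-1. In it, of the stretching of the four forming and breaking bonds in the imaginary mode, O2-H4 makes up 55%, and of the stretching of the four forming and breaking bonds in the imaginary mode, O4-H4 makes up 37%.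

Now I need an energy, and a convention for it: the level is ωB97M-V/def2-TZVP//B3LYP-D3(BJ)/def2-SVP in the gas phase and the energies are given in electronic energy, unless something else is named; a barrier is counted from the minimum at the reactant end of the path. The climb comes out as a 53.6 kcal/mol barrier in electronic energy above the minimum at the reactant end of the path at ωB97M-V/def2-TZVP//B3LYP-D3(BJ)/def2-SVP in the gas phase. The blind forecast of 48.0 kcal/mol for the barrier in electronic energy above the minimum at the reactant end of the path at ωB97M-V/def2-TZVP//B3LYP-D3(BJ)/def2-SVP in the gas phase was 5.6 kcal/mol too low. Across the whole step the calculation gives a reaction energy in electronic energy between the minima at the two ends of the path at ωB97M-V/def2-TZVP//B3LYP-D3(BJ)/def2-SVP in the gas phase that comes to -0.4 kcal/mol.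

What remains is how far the bonds have come. A word on terms: by bond order is meant the Wiberg bond order in the IAO basis, by charge the IAO charge, at B3LYP-D3(BJ)/def2-SVP. For the two breaking bonds, C8-C1 stands at 60% of its change in bond order at the transition state, and O4-H4 stands at 37% of its change in bond order. For the two forming bonds, C1-N7 stands at 44% of its change in bond order, and O2-H4 stands at 42% of its change in bond order. Over all of them, the four forming and breaking bonds have made 46% of their change in bond order on average. Where that puts the saddle point on the path: the blind forecast that the transition state would be late does not hold: the saddle point is central.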